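Question: follow the cycloaddition of `C=CC[N+:5](=[CH2:1])[O-:9]` to `C=CC[CH:4]=[CH2:8]` along its computed path, and say where the transition state lies, how the two new bonds develop and how high the barrier is.

The bonds come first. Two bonds have to be made. C1-C8 forms between the methylene carbon C1 of `C=CC[N+:5](=[CH2:1])[O-:9]` and the terminal carbon C8 of one vinyl group of `C=CC[CH:4]=[CH2:8]`. O9-C4 forms between the negatively charged oxygen O9 and the inner alkene carbon C4. No bond breaks outright. C1-N5 drops to a single bond, and C8-C4 drops to a single bond as well. The fifth bond of the set joins N5 and O9, and it is drawn single on both sides of the arrow. The formal charges on N5 and O9 are gone in the product `C=CC[C@H:4]1[CH2:8][CH2:1][N:5](CC=C)[O:9]1`, a saturated ring of five atoms in which C4 carries an allyl group and N5 carries the other one. The alkene of each allyl group stays as it is drawn. At the transition state the reacting atoms C1, N5, O9, C4 and C8 form a ring of five atoms, and the arrangement is exo.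

Three things are open. How long are the two forming bonds at each end of the path? Where between these ends does the transition state lie? Do the bonds change in one go or with a pause between them?

Two conventions are needed for the walk along the path. For the energies, what follows is electronic energy at B3LYP-D3(BJ)/def2-SVP in the gas phase wherever nothing else is named, with each barrier counted from the complex of the two partners. For the bonds, by bond order is meant the Wiberg bond order in the IAO basis.

Start at the reactant end and look at the two gaps that have to close, carbon to carbon and oxygen to carbon. In the calculation, 4% into the stretch of the path in which the bonds change, the electronic energy at B3LYP-D3(BJ)/def2-SVP in the gas phase stands at 3.9 kcal/mol above the complex of the two partners; C1-C8 is 2.82 Å long (bond order 0.05), O9-C4 is 2.59 Å long (0.06).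

The next thing to look for is the top of the profile. On the computed path, the transition state lies at 49% of the stretch of the path in which the bonds change. Counted by the bonds themselves, judged by how far the bond changes have come, the transition state is early. The geometry there can be read at the neighbouring point, where 50% into the stretch of the path in which the bonds change, the electronic energy at B3LYP-D3(BJ)/def2-SVP in the gas phase stands at 11.5 kcal/mol above the complex of the two partners; C1-C8 is 2.17 Å long (bond order 0.40), O9-C4 is 2.17 Å long (0.32).

How do the two new bonds develop beyond this? C1-C8 reaches half of its change at 55% of the stretch of the path in which the bonds change. O9-C4 reaches half of its change at 62% of that stretch. As for the shape of the whole event, along the path the bonds change in one stage.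

Now the height of the top. The path's own profile yields an 11.5 kcal/mol barrier in electronic energy above the complex of the two partners at B3LYP-D3(BJ)/def2-SVP in the gas phase. A single-point energy on the same geometries gives a 14.8 kcal/mol barrier in electronic energy above the complex of the two partners at ωB97M-V/def2-TZVP//B3LYP-D3(BJ)/def2-SVP in the gas phase.

What remains is the product end, where the thing to inspect is the closed ring and its two new ring bonds. Here 98% into the stretch of the path in which the bonds change, the electronic energy at B3LYP-D3(BJ)/def2-SVP in the gas phase stands at 20.4 kcal/mol below the complex of the two partners; C1-C8 is 1.57 Å long (bond order 0.96), O9-C4 is 1.63 Å long (0.84).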